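`COC(=O)[C@@H]1[C@@H]([N+](=O)[O-])[C@H:1]2[C:6](=O)[O:9][C@@H:2]1[CH:3]=[CH:8]2>>O=[C:6]=[O:9].COC(=O)[C@@H]1[C@@H]([N+](=O)[O-])[CH:1]=[CH:8][CH:3]=[CH:2]1`

`COC(=O)[C@H]1[C@H](C(F)(F)F)[C@@H:1]2[C:6](=O)[O:9][C@H:2]1[CH:3]=[CH:8]2>>O=[C:6]=[O:9].COC(=O)[C@H]1[C@H](C(F)(F)F)[CH:1]=[CH:8][CH:3]=[CH:2]1`

Taken from left to right as drawn, each of the two reactions is a retro-Diels-Alder loss of carbon dioxide from the bicyclic adduct of a 2-pyrone and an alkene.

The drawing is the same in both reactions at the labelled atoms C1, C2, C3, C6, C8 and O9, and one account of their bonds serves for both. The left-hand side of each reaction is a single bicyclic lactone: a six-membered carbon ring with one carbon-carbon double bond, bridged across by a carbonyl carbon and a ring oxygen. In this drawing C6 and O9 form the bridge, C6 is bonded to C1, O9 is bonded to C2, and C3 and C8 carry the double bond. The right-hand side holds two molecules: carbon dioxide, which contains C6 and O9, and a cyclohexadiene bearing the ester group and the varied group. C1-C6 breaks and C2-O9 breaks. C1-C8 rises to a double bond, C3-C2 rises to a double bond, and O9-C6 rises to a double bond in carbon dioxide, while C8-C3 drops to a single bond.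

The one changed group stands on the unlabelled ring carbon bonded to C1: a nitro group in the nitro member, a trifluoromethyl group in the trifluoromethyl member. On the left-hand side, that carbon is a direct neighbour of C1, the atom that loses its bond to C6. On the right-hand side, it is a direct neighbour of C1 as an end of the diene. The group therefore sits next to an atom whose bonds change, and on none of the labelled atoms. Between its carbon and C2 lies the ring carbon bearing the ester group.

Neither the kind of energy nor the level changes: each number is an electronic reaction energy at B3LYP-D3(BJ)/def2-SVP; reactants and products keep their gas-phase structures, and the solvent model is applied to these in a single-point calculation; two reaction energies within 1.0 kcal/mol of each other are too close to call; otherwise the more negative one is named as the lower; a reaction energy is, for both members, the difference between the separate, relaxed molecules of the two sides, left-hand side subtracted from right-hand side.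

Taken in the gas phase, the reaction energy is -5.8 kcal/mol in the nitro member's case and -3.5 kcal/mol in the trifluoromethyl member's: a difference of 2.3 kcal/mol, and the nitro member lies lower.

The nitro member has a reaction energy of -2.4 kcal/mol in a conductor-like polarizable continuum model of acetonitrile, the trifluoromethyl member one of -0.2 kcal/mol: the nitro member is lower in reaction energy by 2.2 kcal/mol.

The difference, the trifluoromethyl member's reaction energy less the nitro member's, is itself a reaction energy: that of a formal exchange, the trifluoromethyl member's reaction run forwards and the nitro member's run backwards.

Between the gas phase and the conductor-like model of acetonitrile the shifts in reaction energy are +3.4 kcal/mol for the nitro member, +3.3 kcal/mol for the trifluoromethyl member; that takes the difference from +2.3 kcal/mol to +2.2 kcal/mol: a change of 0.1 kcal/mol.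

In this class, where 107 pairs of 109 reactions are counted, the median shift of a reaction energy is 3.6 kcal/mol in size, the median change of a difference 0.5 kcal/mol; eight in ten differences change by 0.9 kcal/mol or less; a lower member is named in the gas phase in 50 pairs; in the conductor-like model of acetonitrile that member stays lower in 41, gives way in none, and the call is too close in 9; the pairs counted for the class include this pair.

On a further pair from this class, carry the difference in the gas phase over unchanged; eight times out of ten the difference in the conductor-like model of acetonitrile lies within 0.9 kcal/mol of that; the lower member stays the lower in 41 of 50 pairs that can be ranked; one reaction energy alone shifts by 3.6 kcal/mol in the median, at least double the 0.5 kcal/mol of a difference; the 0.9 kcal/mol reflects how the differences scatter, not how accurate the continuum model is.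

The rule, applied to this pair, misses by 0.1 kcal/mol, within the 0.9 kcal/mol allowed; the nitro member stays the lower member, in the gas phase and in the conductor-like model of acetonitrile.

How often such an estimate holds was counted on some computed cases of the class; for further cases it may hold less often.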